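Start with the two bridgehead carbons of `CC(=O)[C@@:8]12[CH:3]=[CH:6][C@@H:7]([CH2:4][CH2:1]1)[C:10](C#N)=[C:5]2C#N`, since each of them loses a bond in this step. C8 carries an acetyl group and is bonded to four carbons in all, while C7 carries one hydrogen and is bonded to three carbons. Both are drawn as stereocentres. Three two-carbon bridges join them. C3 and C6 are a double bond with one hydrogen on each carbon. C5 and C10 are a second double bond, and each of these two carbons bears a cyano group. C1 and C4 are two methylene carbons joined by a single bond. On the C8 end, then, the acetyl group stands one atom away from the cyano group on C5, and the cyano group on C10 stands next to C7.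

The step is drawn as `CC(=O)[C@@:8]12[CH:3]=[CH:6][C@@H:7]([CH2:4][CH2:1]1)[C:10](C#N)=[C:5]2C#N>>CC(=O)[c:8]1[cH:3][cH:6][cH:7][c:10](C#N)[c:5]1C#N.[CH2:4]=[CH2:1]`.

As drawn, from left to right, this step is a retro-Diels-Alder loss of an alkene from a bicyclooctadiene to an arene.

Two bonds break, C8-C1 and C7-C4, one at each end of the methylene bridge. One neutral molecule becomes two. C1 and C4 leave as ethylene, `[CH2:4]=[CH2:1]`, and C4-C1 rises to a double bond. What is new in `CC(=O)[c:8]1[cH:3][cH:6][cH:7][c:10](C#N)[c:5]1C#N` is the benzene ring made of C8, C3, C6, C7, C10 and C5. C8 is now a flat ring carbon bearing the acetyl group, C7 is a flat ring carbon bearing its hydrogen, and the product has no stereocentre.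

Electronic energies in the gas phase, barriers from the reactant at its lowest located minimum; both levels on geometries from B3LYP-D3(BJ)/def2-SVP. Between B3LYP-D3(BJ)/def2-SVP and B3LYP-D3(BJ)/def2-TZVP this step's barrier moves by -2.2 kcal/mol: from 27.8 kcal/mol to 25.6 kcal/mol. Of its class 124 steps are computed alike: for them that move has a median of -2.5 kcal/mol, and eight of ten lie between -2.8 kcal/mol and -2.2 kcal/mol: this step lies at the upper edge of that span. What carries over to a next step computed alike is the barrier at B3LYP-D3(BJ)/def2-SVP plus the class's median, with an allowance of 0.3 kcal/mol, as an estimate of the barrier at B3LYP-D3(BJ)/def2-TZVP: the sum lay that near in eight of ten or more of the steps counted. If nothing is added, this step's barrier at B3LYP-D3(BJ)/def2-SVP is 2.2 kcal/mol off the one at B3LYP-D3(BJ)/def2-TZVP; adding the median gives 25.3 kcal/mol and leaves 0.3 kcal/mol: within the allowance. This step is itself among the 124 steps counted. With the geometries unchanged, a better level, ωB97M-V/def2-TZVP, gives this step a barrier of 35.1 kcal/mol.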